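Two bonds have to be made in `C1CC1[N+:3](=[CH2:7])[O-:9].C/[CH:8]=[N:2]/C>>C[C@@H:8]1[O:9][N:3](C2CC2)[CH2:7][N:2]1C`: C7-N2 and O9-C8. As drawn, from left to right, this step is a 1,3-dipolar cycloaddition of a nitrone to an imine. The nitrone `[CH2:7]=[N+:3]([O-:9])C1CC1` offers a three-atom unit, C7, N3 and O9: C7 is a methylene end doubly bonded to N3, N3 bears the formal positive charge and a cyclopropyl ring, and O9 bears the formal negative charge. The imine `C/[CH:8]=[N:2]/C` supplies the double bond N2-C8; N2 bears a methyl group, and C8 bears a methyl group and one hydrogen. C7-N3 drops to a single bond, and N2-C8 drops to a single bond. At the transition state the reacting atoms form a ring of five atoms, and its shape is exo. The product `C[C@@H:8]1[O:9][N:3](C2CC2)[CH2:7][N:2]1C` holds a new five-membered ring of C8, O9, N3, C7 and N2, with both formal charges gone; C8 is now a stereocentre as drawn. In this class two molecules meet at the saddle point; its barriers here are measured from the separated molecules, at B3LYP-D3(BJ)/def2-SVP, gas phase, on that level's own geometries and harmonic frequencies. To the electronic barrier is added the change in zero-point energy, the energy that a molecule's vibrations keep even at absolute zero. This step's barrier is 7.1 kcal/mol in electronic energy and 9.1 kcal/mol with zero-point energy: a correction of +2.0 kcal/mol. Among 64 steps of this class the correction runs from +1.6 kcal/mol to +2.2 kcal/mol in four cases of five, with +2.0 kcal/mol as its median; the step told here lies inside that range. The rule to carry over: electronic barrier plus 2.0 kcal/mol gives the barrier with zero-point energy, within 0.4 kcal/mol for at least four in five counted steps. For this step the sum is 9.1 kcal/mol, the computed barrier 9.1 kcal/mol: a gap of 0.0 kcal/mol, inside the margin.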